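Which bonds are made and broken in the step `C=[C:7]1[O:8][C:3](=O)[C@:4]1(C)C(=O)OCC>>C=[C:7]=[O:8].CCOC(=O)[C:4](C)=[C:3]=O`, and how high is its barrier?

As drawn, from left to right, this step is a [2+2] cycloreversion of a 4-alkylidene beta-lactone to two ketenes.

C4-C7 and C3-O8 have to break, and C4-C3 and O8-C7 each rise to a double bond. No bond is made between two atoms that are unbonded in the reactant. The four bonds named are the four sides of one ring: the reactant `C=[C:7]1[O:8][C:3](=O)[C@:4]1(C)C(=O)OCC` is a single molecule with a four-membered ring that runs from C7 through O8, C3 and C4 back to C7. The two bonds that break stand opposite each other in this ring, and so do the two that rise to a double bond.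

Each ring atom carries something different. C7 is bonded to O8 and C4 in the ring, and outside the ring it bears a double bond to a methylene end. O8 is the ring oxygen and bridges C7 and C3. C3 is a carbonyl carbon, with a double bond to an oxygen outside the ring. C4 is a stereocentre with four carbon neighbours: C3 and C7 in the ring, and outside it a methyl group and the carbonyl carbon of an ethyl ester group. The methylene double bond, the carbonyl group on C3, the methyl group and the ester group are absent from the bonds that change.

Two molecules leave the step. In the ketene `C=[C:7]=[O:8]`, C7 bears the new double bond to O8 beside its methylene end. In the ketene `CCOC(=O)[C:4](C)=[C:3]=O`, C3 bears the new double bond to C4, and C4 carries the methyl and ester groups.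

Counted from the reactant at its lowest located minimum; in this class one molecule passes through the saddle point; all at B3LYP-D3(BJ)/def2-SVP in the gas phase, the geometries and harmonic frequencies too.

Vibrations keep half a quantum each even at absolute zero: the zero-point energy; its change on the way to the saddle point goes into the barrier.

In electronic energy 47.2 kcal/mol, with zero-point energy 44.2 kcal/mol: this reaction's correction comes to -3.0 kcal/mol.

Over 55 counted reactions of the class: a median of -2.8 kcal/mol, -3.1 kcal/mol to -2.6 kcal/mol for four in five.

For a further reaction of the class: its electronic barrier less 2.8 kcal/mol, margin 0.3 kcal/mol: enough in at least four of five counted reactions.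

Here: 44.4 kcal/mol with the median correction, 44.2 kcal/mol by the calculation: 0.2 kcal/mol apart, inside the margin.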